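`CC[N-:7]/[N+:6](C)=[N:5]/C.FC(F)(F)[C:1]#[CH:8]`

Five atoms make up the ring in which the bonds change: the three nitrogens N5, N6 and N7 of one partner and the two carbons C1 and C8 of the triple bond in the other. N7 carries an ethyl group and a formal negative charge, N6 a methyl group and a formal positive charge, and N5 a methyl group. Drawn out, the reaction with a trifluoromethyl group on C1 is `CC[N-:7]/[N+:6](C)=[N:5]/C.FC(F)(F)[C:1]#[CH:8]>>CC[N:7]1[N:6](C)[N:5](C)[C:1](C(F)(F)F)=[CH:8]1`. The methoxy member changes that group and nothing else: its partner is `CO[C:1]#[CH:8]`, and its product is `CC[N:7]1[CH:8]=[C:1](OC)[N:5](C)[N:6]1C`. Two bonds form, N5-C1 and N7-C8, while C1-C8 drops to a double bond and N5-N6 drops to a single bond. The group that differs sits on C1, an atom that takes on a new bond. C8, the other end of the triple bond, carries a hydrogen in both members.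

What does the change on C1 do to the barrier? And what happens at the transition state, at each new bond and on the two carbons?

A word on the energies: what follows is electronic energy at ωB97M-V/def2-TZVP on geometries from B3LYP-D3(BJ)/def2-SVP in the gas phase wherever nothing else is named, with each barrier counted from the separated molecules. With the group changed on C1, going from the trifluoromethyl member to the methoxy member raises the barrier in electronic energy above the separated molecules at ωB97M-V/def2-TZVP//B3LYP-D3(BJ)/def2-SVP in the gas phase by 5.2 kcal/mol, from 19.2 kcal/mol to 24.4 kcal/mol. For the energies from the geometry calculation alone, the barrier in electronic energy above the separated molecules at B3LYP-D3(BJ)/def2-SVP in the gas phase for the trifluoromethyl member, 14.0 kcal/mol, is lower than that for the methoxy member, 20.1 kcal/mol.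

Now the transition states, where by bond order is meant the Wiberg bond order in the IAO basis, by charge the IAO charge, at B3LYP-D3(BJ)/def2-SVP. Set the two side by side. The transition state is early in both members, and the two members are about the same in the mean share of their change in bond order that the two forming bonds have made, the charge on N5 and the charge on N7, all at the transition state.

The group sits on C1, and N5-C1 is the new bond at that carbon. The new bond at the opposite end of the triple bond is N7-C8. How do these two stand against each other in the methoxy member? The calculation finds that N5-C1 and N7-C8 are about equally far along at the transition state of the methoxy member. How evenly do the bonds change across the pair? Here, the synchronicity at the transition state of the methoxy member, 0.93, is larger than that at the transition state of the trifluoromethyl member, 0.85.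

Where does the step end? Each product is a five-membered ring with the varied group on the carbon bonded to N5. In the calculation, the reaction energy in electronic energy between the separate, relaxed molecules of the two sides at ωB97M-V/def2-TZVP//B3LYP-D3(BJ)/def2-SVP in the gas phase for the methoxy member, -63.3 kcal/mol, is lower than that for the trifluoromethyl member, -60.3 kcal/mol.

Now the two carbons of the triple bond. At the carbon that bears the group, the charge on C1 at the transition state of the trifluoromethyl member, -0.14 e, is more negative than that at the transition state of the methoxy member, 0.15 e. At the carbon that bears the hydrogen, the charge on C8 at the transition state of the methoxy member, -0.35 e, is more negative than that at the transition state of the trifluoromethyl member, -0.14 e.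

Does the charge on C8 at the transition state go along with the barrier here?

In this pair the lower barrier in electronic energy above the separated molecules at ωB97M-V/def2-TZVP//B3LYP-D3(BJ)/def2-SVP in the gas phase goes with the less negative charge on C8 at the transition state.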